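`O=[C:1](O)[CH3:3].[H]/N=[C:4](\C)[NH2:9]`

A ring of four atoms at the transition state is the thing to keep in mind for this one: C1, C3, C4 and N9. The reaction as drawn: `O=[C:1](O)[CH3:3].[H]/N=[C:4](\C)[NH2:9]>>C[C:4](=N)[CH3:3].O=[C:1](O)[NH2:9]`. Going through the partners, `[CH3:3][C:1](=O)O` has the carboxyl carbon C1 with its hydroxyl group, its carbonyl oxygen and the methyl carbon C3. Then `[H]/N=[C:4](\C)[NH2:9]` has C4 carrying a methyl group, an imine nitrogen and the amino nitrogen N9. On the other side, `C[C:4]([CH3:3])=N` has C4 with two methyl groups and the imine nitrogen, and `[NH2:9][C:1](=O)O` has C1 with its two oxygens and N9. So C3-C4 forms and C1-N9 forms, while C3-C1 breaks and C4-N9 breaks. Read off the drawing, the methyl group C3 leaves C1 for C4, and the amino group N9 leaves C4 for C1. Open from the drawing alone: where the transition state lies, how high it stands, and in what order the four bonds go.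

A note to myself on conventions: what follows is electronic energy at B3LYP-D3(BJ)/def2-SVP in the gas phase wherever nothing else is named, with each barrier counted from the complex of the two partners, and the bond orders are of Wiberg's kind, in the IAO basis.

Now along the path, from the reactant end. C1 is the atom to look at here: N9 comes onto it and C3 goes off it. 51% into the stretch of the path in which the bonds change, the electronic energy at B3LYP-D3(BJ)/def2-SVP in the gas phase stands at 89.5 kcal/mol above the complex of the two partners; C3-C4 is 2.22 Å long (bond order 0.26), C1-N9 is 1.51 Å long (0.80), C3-C1 is 2.24 Å long (0.34), C4-N9 is 1.50 Å long (0.86).

Where does the transition state lie? The transition state comes at 56% of the stretch of the path in which the bonds change. How high does it stand? The calculation gives a 90.8 kcal/mol barrier in electronic energy above the complex of the two partners at B3LYP-D3(BJ)/def2-SVP in the gas phase. Beside it stands a 94.3 kcal/mol barrier in electronic energy above the complex of the two partners at ωB97M-V/def2-TZVP//B3LYP-D3(BJ)/def2-SVP in the gas phase. How far have the four bonds come at that saddle point, going by bond order? The four forming and breaking bonds have made 53% of their change in bond order at the transition state, on average: by that measure (under 40% early, over 60% late) it is central; where it lies on the way, in per cent of the stretch, is another measure. Which of the two new bonds has come further there? C1-N9 is further along than C3-C4 at the transition state. And which of the two old ones? C3-C1 is further along than C4-N9 at the transition state.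

The atom to look at next is C4: C3 comes onto it and N9 goes off it. 75% into the stretch of the path in which the bonds change, the electronic energy at B3LYP-D3(BJ)/def2-SVP in the gas phase stands at 75.9 kcal/mol above the complex of the two partners; C3-C4 is 1.74 Å long (bond order 0.82), C1-N9 is 1.44 Å long (0.93), C3-C1 is 2.57 Å long (0.01), C4-N9 is 1.64 Å long (0.65). At 75% of that stretch the path is not yet at its end: the energy there lies 83.3 kcal/mol above the minimum at the product end of the path. For the whole step, the calculation has a reaction energy of -7.4 kcal/mol in electronic energy between the minima at the two ends of the path at B3LYP-D3(BJ)/def2-SVP in the gas phase.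

Do the four bonds change together or one after the other? Along the path C1-N9 changes before C3-C4, and along the path C3-C4 changes before C4-N9. On the side of the old bonds, along the path C3-C1 changes before C4-N9. The path runs in one stage.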